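The reactant `N/[CH:2]=[C:9](/N)C[C:7](=O)[OH:6]` carries an amino group on C2 and another on C9, and these two carbons are drawn with a double bond between them. C9 also bears a methylene group, which leads on to the carboxyl carbon C7. C7 holds a carbonyl oxygen and the hydroxyl oxygen O6.

What has to change to reach `N[C@@H:2]([OH:6])[C@:9]1(N)C[C:7]1=O`? C7-C9 forms, and with the methylene carbon already joined to both atoms, the product contains a ring of three carbons that keeps the carbonyl group on C7. The hydroxyl group leaves its carbon: C7-O6 breaks. It arrives on the neighbouring amino-bearing carbon: C2-O6 forms. C9-C2 drops to a single bond. C2 now holds both an amino group and a hydroxyl group.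

How are the reacting atoms arranged at the saddle point? C2, C9, C7 and O6 form a ring of four atoms there, and all four changes belong to this one step. The saddle point and the minima on both sides of it were optimised at B3LYP-D3(BJ)/def2-SVP; the other levels are single points on those geometries.

How high is the barrier, and how does the number depend on the level that evaluates it? An energy needs its convention before it is quoted: what follows is electronic energy at B3LYP-D3(BJ)/def2-SVP in the gas phase wherever nothing else is named, with each barrier counted from the minimum at the reactant end of the path.

For the climb to the four-membered arrangement the calculation gives the following: on the geometries optimised at B3LYP-D3(BJ)/def2-SVP, the saddle point's and those of the minima on both sides, the barrier in electronic energy above the minimum at the reactant end of the path in the gas phase comes to 77.8 kcal/mol at M06-2X/def2-TZVP, 75.4 kcal/mol at ωB97M-V/def2-TZVP and 75.6 kcal/mol at B3LYP-D3(BJ)/def2-SVP.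

What separates the two ends of the path? At the geometry's own level the calculation gives a reaction energy of 44.4 kcal/mol in electronic energy between the minima at the two ends of the path at B3LYP-D3(BJ)/def2-SVP in the gas phase. The next functional yields a reaction energy of 41.3 kcal/mol in electronic energy between the minima at the two ends of the path at M06-2X/def2-TZVP//B3LYP-D3(BJ)/def2-SVP in the gas phase. The remaining one yields a reaction energy of 41.6 kcal/mol in electronic energy between the minima at the two ends of the path at ωB97M-V/def2-TZVP//B3LYP-D3(BJ)/def2-SVP in the gas phase.

How does each single-point barrier stand against the one from the optimisation level? For this saddle point, going from B3LYP-D3(BJ)/def2-SVP to M06-2X/def2-TZVP//B3LYP-D3(BJ)/def2-SVP, in electronic energy in the gas phase, raises the barrier, counted from the minimum at the reactant end of the path, by 2.1 kcal/mol. With the other functional, going from B3LYP-D3(BJ)/def2-SVP to ωB97M-V/def2-TZVP//B3LYP-D3(BJ)/def2-SVP, in electronic energy in the gas phase, moves the barrier, counted from the minimum at the reactant end of the path, by 0.2 kcal/mol, which counts as about the same.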